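Here is the problem as it is set. Acetic acid and an allylic amine react as `C[C:9](O)=[O:3].C=C[CH:2]([NH2:1])[CH3:4]>>[H]/[N:1]=[CH:2]/C=C.C[C:9](O)([OH:3])[CH3:4]`. How high is the barrier, and how long are C9-C4, O3-H1, C4-C2 and H1-N1 at the saddle point? The saddle point and the energies are the RGD1 data set's: electronic energies at B3LYP-D3/TZVP in the gas phase, each side as the set optimised it, each molecule on its own. The set assigned the saddle point to this reaction with a trained classifier and reports no path followed from it at a DFT level. Bond orders (Wiberg, IAO basis) and IAO charges are ours, at B3LYP-D3(BJ)/def2-SVP on the set's geometries.

We read the drawn structures. In the reactants C4 is a methyl group on C2, and H1 sits on N1; C9 is the carbonyl carbon of the acid and O3 its carbonyl oxygen. In the products the methyl group is on C9 and the former H1 is on O3. That means C9-C4 forms, O3-H1 forms, C4-C2 breaks and H1-N1 breaks. C2-N1 rises to a double bond and C9-O3 drops to a single bond. The reacting atoms close a ring of six atoms at the transition state.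

What would we say with no computer at hand? The forecaster reasoned that handing a methyl group from one carbon to another is intrinsically costly, because the carbon-carbon bond to be broken was thought to be strong and unpolarised. It reasoned that the methyl group would be only weakly bonded to either carbon at the saddle point, and a very high barrier was expected. The forecaster expected the breaking carbon-carbon bond to be stretched well past the normal, since the methyl group should have a long gap to bridge. The hydrogen transfer from nitrogen to oxygen was thought to be the easy part, so the hydrogen should sit close to the oxygen.

Now the height. The calculation gives a barrier of 64.5 kcal/mol above the separate reactants. The blind forecast of 68.0 kcal/mol for the barrier was 3.5 kcal/mol too high. Beside it stands a reaction energy that comes to 15.6 kcal/mol. The way back has a 48.9 kcal/mol reverse barrier above the separate products.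

Next the geometry of the ring. The optimised saddle point shows 2.20 Å for C9-C4 and 1.57 Å for O3-H1 and 2.57 Å for C4-C2 and 1.06 Å for H1-N1 at the transition state. On the methyl side: the forecast of 2.20 Å for C4-C2 was 0.37 Å too short. As for the hydrogen, the forecast of 1.30 Å for O3-H1 was 0.27 Å too short. How far has each bond changed? C4-C2 has made 76% of its change in bond order, and O3-H1 has made 18% of its change in bond order.

In short: a barrier of 64.5 kcal/mol above the separate reactants at B3LYP-D3/TZVP; C9-C4 at 2.20 Å and O3-H1 at 1.57 Å and C4-C2 at 2.57 Å and H1-N1 at 1.06 Å at the transition state. A second calculation, at the more reliable ωB97M-V/def2-TZVP//B3LYP-D3(BJ)/def2-SVP and with each molecule at its lowest located minimum, gives this step a forward barrier of 79.3 kcal/mol.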